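Which bonds change in this step, between which labelled atoms, and how high is its barrier?

The groups at the reacting atoms of `N#Cc1cccc(C[CH2:8][C:9](=O)[CH:4]=[N+:6]=[N-:7])c1>>N#Cc1cccc(C[CH2:8][CH:4]=[C:9]=O)c1.[N:6]#[N:7]` are a carbonyl group on C9, a diazo unit on C4, and a methylene group, C8, on the other side of C9. The step drawn here, read from left to right, is a Wolff rearrangement.

The reactant, `N#Cc1cccc(C[CH2:8][C:9](=O)[CH:4]=[N+:6]=[N-:7])c1`, is a diazoketone. Its chain starts at a benzene ring, runs through an unlabelled methylene group to C8, then to C9 and C4, and ends in N6 and N7. The ring carries a cyano group meta to this chain. C8 bears two hydrogens, the unlabelled methylene group and its bond to C9. C9 bears the carbonyl oxygen and is bonded to C8 and C4. C4 bears one hydrogen and is bonded to N6. As drawn, N6 has a formal positive charge and N7 a formal negative charge, with a double bond between them.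

Two bonds break in this step: C8-C9 and C4-N6. One new bond forms, C8-C4, so the methylene carbon C8 passes from C9 to its neighbour C4. The C9-C4 bond rises to a double bond. N6 and N7 leave as dinitrogen, `N#N`, joined by a triple bond. The other product is the ketene `N#Cc1cccc(C[CH2:8][CH:4]=[C:9]=O)c1`: C4 now bears C8 and its hydrogen, and C9 bears only C4 and the oxygen, with a double bond to each. The benzene ring and the cyano group stand unchanged in this product.

Barriers from the reactant at its lowest located minimum, in electronic energy, in the gas phase, on geometries optimised at B3LYP-D3(BJ)/def2-SVP. At B3LYP/def2-SVP this step's barrier is 45.1 kcal/mol, at B3LYP-D3(BJ)/def2-SVP 44.2 kcal/mol: a move by -0.9 kcal/mol. The class's own record, 97 steps computed alike: a median move of 0.0 kcal/mol, eight of ten from -0.7 kcal/mol to +0.8 kcal/mol: this step lies under the lower end of that span. Between B3LYP/def2-SVP and B3LYP-D3(BJ)/def2-SVP the class's median move is small, 0.0 kcal/mol: on a next step of this class computed alike it is the allowance that counts: 0.8 kcal/mol around the barrier at B3LYP/def2-SVP with the median added, as in eight of ten or more of these steps. For this step the sum is 45.1 kcal/mol and the barrier at B3LYP-D3(BJ)/def2-SVP 44.2 kcal/mol: 0.9 kcal/mol apart, outside the allowance. With the geometries unchanged, a better level, ωB97M-V/def2-TZVP, gives this step a barrier of 35.1 kcal/mol.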